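A: Two molecules, drawn with labels: the methoxy member `COC(=O)[CH-:9][S@@+:3](C)[CH2:4][C:2](OC)=[CH2:8]` and the methoxymethyl member `COC[C:2](=[CH2:8])[CH2:4][S@@+:3](C)[CH-:9]C(=O)OC`. In both, S3 carries a methyl group, C9 and C4. C9 carries the ester group, C4 is bonded to C2, and C2 is double-bonded to C8.

B: And the one change?

A: It is the group on C2. The methoxy oxygen sits directly on C2 in one member, and in the other a methylene stands between C2 and that oxygen.

B: What happens to the atoms around it?

A: For the methoxy member the reaction is drawn as `COC(=O)[CH-:9][S@@+:3](C)[CH2:4][C:2](OC)=[CH2:8]>>COC(=O)[C@@H:9]([CH2:8][C:2](OC)=[CH2:4])[S:3]C`. C8-C9 forms and C4-S3 breaks, while C2-C4 rises to a double bond and C8-C2 drops to a single bond. C2 is bonded to both C4 and C8, so the varied group stands next to the reacting atoms.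

B: What would one expect from the structures alone?

A: The forecaster reasoned that the oxygen on C2 would push electron density into the double bond. It reasoned that C8 would then be a poorer acceptor for C9. The forecaster expected part of the conjugation between oxygen and double bond to be lost on the way to the transition state. The methoxymethyl group should act as an ordinary alkyl branch on C2. The forecaster reasoned that a saturated carbon would insulate its oxygen from the double bond. The forecaster expected the methoxymethyl member to have the lower barrier. It guessed a size for the gap as well.

For the energies, barriers are counted from the reactant at its lowest located minimum; unless something else is named they are given in electronic energy, in the gas phase, at ωB97M-V/def2-TZVP//B3LYP-D3(BJ)/def2-SVP. The blind forecast that the methoxymethyl member would have the lower barrier holds: the barrier in electronic energy above the reactant at its lowest located minimum at ωB97M-V/def2-TZVP//B3LYP-D3(BJ)/def2-SVP in the gas phase for the methoxy member, 19.4 kcal/mol, is higher than that for the methoxymethyl member, 14.6 kcal/mol. The blind forecast of 2.0 kcal/mol for the gap by which the methoxymethyl member would lie below the other, both barriers taken in electronic energy above the reactant at its lowest located minimum at ωB97M-V/def2-TZVP//B3LYP-D3(BJ)/def2-SVP in the gas phase, came out 2.8 kcal/mol too small.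

B: Stated from one member to the other?

A: In the calculation, the barrier in electronic energy above the reactant at its lowest located minimum at ωB97M-V/def2-TZVP//B3LYP-D3(BJ)/def2-SVP in the gas phase of the methoxymethyl member lies 4.8 kcal/mol below that of the methoxy member.

B: Now the transition states, one bond at a time. What about the bond that forms at C8?

A: C8-C9 at the transition state of the methoxy member, 2.66 Å, and that bond at the transition state of the methoxymethyl member, 2.66 Å, are about the same.

B: And the bond that breaks at C4?

A: C4-S3 at the transition state of the methoxy member, 2.38 Å, is longer than that bond at the transition state of the methoxymethyl member, 2.26 Å.

B: How far has each bond come?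

A: Here by bond order is meant the Wiberg bond order in the IAO basis, at B3LYP-D3(BJ)/def2-SVP. At the transition state of the methoxy member, C8-C9 is less advanced than C4-S3. C4-S3 is further along than C8-C9 at the transition state of the methoxymethyl member. Over the two bonds, the mean share of their change in bond order that the two forming and breaking bonds have made at the transition state of the methoxymethyl member, 24%, is smaller than that at the transition state of the methoxy member, 33%.

B: How evenly do they change?

A: The synchronicity at the transition state of the methoxymethyl member, 0.60, is larger than that at the transition state of the methoxy member, 0.50. On the position along the path, the transition state is early in both members.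

B: Where does the step end?

A: The reaction energy in electronic energy between the reactant and the product, each at its lowest located minimum at ωB97M-V/def2-TZVP//B3LYP-D3(BJ)/def2-SVP in the gas phase for the methoxy member, -35.6 kcal/mol, and that for the methoxymethyl member, -36.5 kcal/mol, are about the same.

B: What do the barriers look like at the level of the geometries?

A: The barrier in electronic energy above the reactant at its lowest located minimum at B3LYP-D3(BJ)/def2-SVP in the gas phase for the methoxy member, 9.8 kcal/mol, is higher than that for the methoxymethyl member, 6.6 kcal/mol.

B: Does the C4-S3 distance at the transition state go along with the barrier in this pair?

A: In this pair the lower barrier in electronic energy above the reactant at its lowest located minimum at ωB97M-V/def2-TZVP//B3LYP-D3(BJ)/def2-SVP in the gas phase goes with the shorter C4-S3 distance at the transition state.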